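Let us put the step on the board, `C[CH2:4][OH:8].Clc1ccccc1[CH:1]=[O:5]>>C[CH:4]=[O:8].Clc1ccccc1[CH2:1][OH:5]`, and name the bonds: H4-C1 and H8-O5 have to form, H4-C4 and O8-H8 have to break. So H4 leaves C4 for C1, and H8 leaves O8 for O5. C4 keeps O8, and C4-O8 rises to a double bond; C1 keeps O5, and C1-O5 drops to a single bond. The methyl group on C4 and the chlorinated ring on C1 are carried along as drawn. The step drawn here, read from left to right, is an uncatalysed transfer of two hydrogens from an alcohol to a carbonyl group.

Two questions are open for us. How high is the saddle point between these two sides, and what separates the two sides in energy? There is a third as well: how far does each answer differ from one level to another? The saddle point and the minima on both sides were optimised at B3LYP-D3(BJ)/def2-SVP, and every other level we take up is a single point on those geometries. We start from the geometry's own level: the level is B3LYP-D3(BJ)/def2-SVP in the gas phase, the energies are given in electronic energy and a barrier is counted from the separated molecules, unless something else is named.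

For the height of the saddle point, the calculation gives a 17.8 kcal/mol barrier at B3LYP-D3(BJ)/def2-SVP in the gas phase, in electronic energy, above the separated molecules. Between the two sides we write down a 1.3 kcal/mol reaction energy at B3LYP-D3(BJ)/def2-SVP in the gas phase, in electronic energy, between the separate, relaxed molecules of the two sides.

Next on the board comes a further column for our two questions. We note a 28.1 kcal/mol barrier at B3LYP/6-31G(d)//B3LYP-D3(BJ)/def2-SVP in the gas phase, in electronic energy, above the separated molecules, and beside it a 2.1 kcal/mol reaction energy at B3LYP/6-31G(d)//B3LYP-D3(BJ)/def2-SVP in the gas phase, in electronic energy, between the separate, relaxed molecules of the two sides. Going from B3LYP-D3(BJ)/def2-SVP to B3LYP/6-31G(d)//B3LYP-D3(BJ)/def2-SVP, in electronic energy in the gas phase, raises the barrier, counted from the separated molecules, by 10.3 kcal/mol.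

Let us draw another column and ask the same things. Here the computed values are a 15.3 kcal/mol barrier at PBE0-D3(BJ)/def2-SVP//B3LYP-D3(BJ)/def2-SVP in the gas phase, in electronic energy, above the separated molecules and a 0.7 kcal/mol reaction energy at PBE0-D3(BJ)/def2-SVP//B3LYP-D3(BJ)/def2-SVP in the gas phase, in electronic energy, between the separate, relaxed molecules of the two sides. Going from B3LYP-D3(BJ)/def2-SVP to PBE0-D3(BJ)/def2-SVP//B3LYP-D3(BJ)/def2-SVP, in electronic energy in the gas phase, lowers the barrier, counted from the separated molecules, by 2.5 kcal/mol.

Now one more column takes its place on the board. We write a 24.2 kcal/mol barrier at M06-2X/6-31G(d)//B3LYP-D3(BJ)/def2-SVP in the gas phase, in electronic energy, above the separated molecules, and then a 0.7 kcal/mol reaction energy at M06-2X/6-31G(d)//B3LYP-D3(BJ)/def2-SVP in the gas phase, in electronic energy, between the separate, relaxed molecules of the two sides. Going from B3LYP-D3(BJ)/def2-SVP to M06-2X/6-31G(d)//B3LYP-D3(BJ)/def2-SVP, in electronic energy in the gas phase, raises the barrier, counted from the separated molecules, by 6.4 kcal/mol.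

That leaves the last column we draw. In this column stand a 25.1 kcal/mol barrier at ωB97X-D/6-311+G(d,p)//B3LYP-D3(BJ)/def2-SVP in the gas phase, in electronic energy, above the separated molecules and a 0.3 kcal/mol reaction energy at ωB97X-D/6-311+G(d,p)//B3LYP-D3(BJ)/def2-SVP in the gas phase, in electronic energy, between the separate, relaxed molecules of the two sides. Going from B3LYP-D3(BJ)/def2-SVP to ωB97X-D/6-311+G(d,p)//B3LYP-D3(BJ)/def2-SVP, in electronic energy in the gas phase, raises the barrier, counted from the separated molecules, by 7.3 kcal/mol.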